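The question is how high the barrier of the step `[cH:1]1[c:5](OC)ccc([cH:4]1)-c1[nH]c(-c2ccc(cc2)O)cn2c(=O)c(C)nc-21.[CH3:2]>>c1(ccc(cc1)-c1[nH]c(c2nc(c(n-2c1)=O)C)C1[CH:4][C@H:1]([C:5](=CC=1)OC)[CH3:2])O` lies, and how long C1-C2 is at its transition state.

The forecaster thought that the methyl radical would turn the methoxyphenyl ring into a cyclohexadienyl radical. It pictured C1 changing from planar to roughly tetrahedral as the new bond forms. The forecaster mistakenly reasoned that the unpaired electron would spread into the large conjugated heterocyclic group, which in fact sits meta to C1, on a nodal carbon of the cyclohexadienyl radical. It expected this supposed spread to stabilize the adduct and expected part of that gain to be felt at the saddle point. The methoxy group on C5 should add a further benefit. The forecaster judged the methyl radical nearly neutral in polarity and polar effects small. It assumed only slight hindrance from the neighbouring methoxy group, given so small an attacker approaching perpendicular to the ring.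

For the height, the forecaster reasoned from the electronic barrier of methyl addition to plain benzene. It expected the supposed extended conjugation of the adduct radical to lower that figure. It argued that joining two species into one at the standard state would add an entropy penalty in free energy. The forecaster concluded that these two terms together would give the barrier. It reasoned that an exothermic step of this kind should have an early transition state. It expected a long forming bond there, with the methyl group only slightly pyramidalized and C1 only slightly puckered.

The step is an addition of a small carbon radical to a ring carbon of a six-membered aromatic ring.

The structures and energies were taken from OrbMol v2 (a neural network potential).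

Numbers mean gas-phase free energy (298 K, 1 atm, Grimme's treatment of low modes), counted from the isolated molecules.

The addition has a barrier of 20.6 kcal/mol; the blind forecast of 16.0 kcal/mol for the barrier ended up 4.6 kcal/mol too low. For the step as a whole, the calculation reports a reaction energy of -3.6 kcal/mol, between the separate, relaxed molecules of the two sides. The path began from a single initial conformer.

As drawn, the product has its radical centre at C4, next to the ring carbon that bears the heterocycle, and C1 carries the methyl group and a hydrogen. Both ring bonds at C1 appear in the computed geometries. One pair is C1-C4 measuring 1.38 Å at the reactant end and C5-C1 measuring 1.40 Å at the reactant end of the path. The next pair is C1-C4 measuring 1.40 Å at the saddle point and C5-C1 measuring 1.42 Å at the transition state. A third pair is C1-C4 measuring 1.50 Å at the product end of the path and C5-C1 measuring 1.50 Å at the product end.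

The new bond has C1-C2 of length 1.54 Å at the end of the path. The optimised saddle point shows a C1-C2 length of 2.17 Å in the transition state, and the guess of 2.30 Å for C1-C2 turned out 0.13 Å too long. The potential imitates ωB97M-V with def2-TZVPD. A fit to DFT on similar steps raised the energy of the separated reactants by four tenths of a kcal/mol.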